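The starting structure `c1cc([C@@H:9]([O:4][CH:5]=[CH2:6])[CH:2]=[CH2:1])ccn1` is an ether in which the O4-C9 bond links two three-atom units. On one side stands O4 with the vinyl group C5, C6. On the other side stands C9, which carries the vinyl group C2, C1, one hydrogen and a pyridyl ring attached through the ring carbon opposite the nitrogen. The pyridyl ring is the only group on the reacting atoms besides hydrogen, and it sits on the carbon whose link to oxygen is at stake. All four paths change the same bonds. C6-C1 forms and O4-C9 breaks. C5-O4 rises to a double bond, and C9-C2 rises to a double bond. C6-C5 drops to a single bond, and C2-C1 drops to a single bond. The result is an aldehyde with a double bond next to the pyridyl ring, as in `c1cc([C@@H:9]([O:4][CH:5]=[CH2:6])[CH:2]=[CH2:1])ccn1>>c1cc(/[CH:9]=[CH:2]/[CH2:1][CH2:6][CH:5]=[O:4])ccn1`. At each transition state the reacting atoms form a ring of six atoms. The paths go by two names each: the shape of that ring, chair or boat, and the alkene made, `O=CCC/C=C/c1ccncc1` as the E form or `O=CCC/C=C\c1ccncc1` as the Z form.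

From the structures alone, the forecaster reasoned that a chair would keep the two three-atom units staggered and would avoid eclipsing across the forming and breaking bonds. Both chair paths were therefore expected below both boat paths. The forecaster thought that a pyridyl ring placed pseudo-equatorially would stay away from C6 and from the hydrogens on C1, and that this placement would lead to the E-alkene. The Z-alkene was expected to carry an added axial penalty in either ring shape. The boat Z-alkene path should then combine both handicaps.

The energies need a convention: what follows is electronic energy at ωB97M-V/def2-TZVP on geometries from B3LYP-D3(BJ)/def2-SVP in the gas phase wherever nothing else is named, with each barrier counted from the reactant at its lowest located minimum. On the order of the four barriers, the blind forecast that the barriers would rise in the order the chair E-alkene path, the chair Z-alkene path, the boat E-alkene path and the boat Z-alkene path holds: in rising order of the barrier in electronic energy above the reactant at its lowest located minimum at ωB97M-V/def2-TZVP//B3LYP-D3(BJ)/def2-SVP in the gas phase: the chair E-alkene path, 30.8 kcal/mol; the chair Z-alkene path, 32.1 kcal/mol; the boat E-alkene path, 35.8 kcal/mol; the boat Z-alkene path, 36.9 kcal/mol. The series spans a range of 6.1 kcal/mol between the lowest and the highest value of the barrier in electronic energy above the reactant at its lowest located minimum at ωB97M-V/def2-TZVP//B3LYP-D3(BJ)/def2-SVP in the gas phase in the series. Among the two chairs, the barrier in electronic energy above the reactant at its lowest located minimum at ωB97M-V/def2-TZVP//B3LYP-D3(BJ)/def2-SVP in the gas phase of the chair E-alkene path lies 1.3 kcal/mol below that of the chair Z-alkene path. Of these two, the chair E-alkene path is favoured over the chair Z-alkene path, of the paths computed. With the alkene kept and the ring shape changed, the barrier in electronic energy above the reactant at its lowest located minimum at ωB97M-V/def2-TZVP//B3LYP-D3(BJ)/def2-SVP in the gas phase of the chair E-alkene path lies 5.0 kcal/mol below that of the boat E-alkene path.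

Next comes the question of how far the bonds have come at each saddle point. For this, the charges are IAO charges and the bond orders are of Wiberg's kind, in the IAO basis, at B3LYP-D3(BJ)/def2-SVP. As to position along the path, the transition state is central in all four paths. In the chair E-alkene case, the two forming and breaking bonds have made 40% of their change in bond order on average at the transition state of the chair E-alkene path, and O4-C9 is further along than C6-C1 at the transition state of the chair E-alkene path. The same structure has a synchronicity of 0.63 at the transition state of the chair E-alkene path. In the boat Z-alkene case, the two forming and breaking bonds have made 43% of their change in bond order on average at the transition state of the boat Z-alkene path, and at the transition state of the boat Z-alkene path, C6-C1 is less advanced than O4-C9. The chair Z-alkene path shows a synchronicity of 0.67 at the transition state of the chair Z-alkene path, and the boat E-alkene path shows a synchronicity of 0.51 at the transition state of the boat E-alkene path.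

The two alkenes are distinct products, and each is reached by one chair and one boat. Does the reaction energy go along with the barrier here? Among the four paths, in three of the four pairs that differ in both, the lower barrier in electronic energy above the reactant at its lowest located minimum at ωB97M-V/def2-TZVP//B3LYP-D3(BJ)/def2-SVP in the gas phase goes with the lower reaction energy between the separate, relaxed molecules of the two sides, in the other one with the higher; in two further pairs the barrier differs though the reaction energy does not.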